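`C[N:1]1[C:7](=[O:3])[C:9](=[O:6])[CH:2]=[C:8]1Br`

The two ring bonds at C7 looked unequal to the forecaster on seeing `C[N:1]1[C:7](=[O:3])[C:9](=[O:6])[CH:2]=[C:8]1Br>>C/[N:1]=[C:8](\Br)[CH:2]=[C:9]=[O:6].[C-:7]#[O+:3]`. As drawn, from left to right, this step is a loss of carbon monoxide from a pyrrole-2,3-dione to an imidoylketene. Read the drawing atom by atom. The ring has five members: N1, C7, C9, C2 and C8. N1 carries the methyl group, C8 carries the bromine, C2 carries the one ring hydrogen, and C7 and C9 are neighbouring carbonyl carbons, bearing O3 and O6. N1-C7 and C7-C9 break, so C7 leaves with O3 as carbon monoxide, and C7-O3 rises to a triple bond. The four ring atoms left behind open into a chain: C2-C8 drops to a single bond, while C9-C2 and N1-C8 each rise to a double bond. C8 keeps its bromine and N1 keeps its methyl group, so the imine end and the ketene end of the chain can be read straight off the drawing.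

The forecaster reasoned that the nitrogen lone pair donated into the C7 carbonyl. N1-C7 should behave as an amide-type bond. That donation should shorten the bond and keep it intact longer, so N1-C7 should be only moderately stretched at the transition state. The forecaster argued that C7-C9 joined two electron-poor carbonyl carbons with repelling dipoles, and it judged that bond already weak. It expected C7-C9 to stretch first and to be much longer than N1-C7 at the transition state. The forecaster judged that this step would go only on heating, and it inferred its barrier from that. The forecaster reasoned that opening the ring would help and that the ketene would count against the step; it concluded that the step would be mildly endothermic, with a central transition state.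

A chemist wants three answers here: how long the two bonds are at the top of the path, how far they have come, and how high the climb is. Start with the ring as it stands. The optimised ring has an N1-C7 distance of 1.40 Å at the reactant end of the path and a C7-C9 distance of 1.57 Å. The saddle point comes with a single imaginary frequency of 276i cm-1. N1-C7 makes up 40% of the stretching of the two breaking bonds in the imaginary mode, and C7-C9 makes up 60% of the stretching of the two breaking bonds in the imaginary mode. On the nitrogen side of C7, the saddle point has an N1-C7 distance of 2.08 Å at the transition state. The forecast of 1.65 Å for N1-C7 came out 0.43 Å too short. On the carbonyl side, the same structure has a C7-C9 distance of 2.14 Å. The forecast of 2.10 Å for C7-C9 came out 0.04 Å too short, which counts as a hit.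

Now, how far have the bonds come? Charges are IAO charges and bond orders are Wiberg bond orders in the IAO basis, at B3LYP-D3(BJ)/def2-SVP. In the opening chain, the saddle point shows a bond order of 1.73 for N1-C8 at the transition state, a bond order of 1.19 for C2-C8 and a bond order of 1.46 for C9-C2. The departing carbonyl shows a bond order of 2.34 for C7-O3. The bond order of N1-C7 at the transition state, 0.30, and that of C7-C9, 0.33, are about the same. N1-C7 has made 73% of its change in bond order at the transition state, and C7-C9 has made 62% of its change in bond order. The forecast that C7-C9 would stretch first does not hold by this measure, and the two bonds are closer in length than expected. The two breaking bonds have made 68% of their change in bond order on average, with a synchronicity of 0.92 at the transition state. The blind forecast that the transition state would be central does not hold: this is a late transition state. Along the path the bonds change in one stage.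

That leaves the energy. Barriers are counted from the minimum at the reactant end of the path; unless something else is named they are given in electronic energy with zero-point energy, in the gas phase, at ωB97M-V/def2-TZVP//B3LYP-D3(BJ)/def2-SVP. The step as a whole carries a 16.1 kcal/mol reaction energy in electronic energy with zero-point energy between the minima at the two ends of the path at ωB97M-V/def2-TZVP//B3LYP-D3(BJ)/def2-SVP in the gas phase. For the climb to the saddle point, the calculation gives a barrier in electronic energy with zero-point energy above the minimum at the reactant end of the path at ωB97M-V/def2-TZVP//B3LYP-D3(BJ)/def2-SVP in the gas phase that comes to 33.9 kcal/mol. The blind forecast of 37.0 kcal/mol for the barrier in electronic energy with zero-point energy above the minimum at the reactant end of the path at ωB97M-V/def2-TZVP//B3LYP-D3(BJ)/def2-SVP in the gas phase came out 3.1 kcal/mol too high.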